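`CC(C)(c1ccc(Cl)cc1)[C:2]#[CH:1].Cl[B:6](Cl)[Cl:3]>>CC(C)(c1ccc(Cl)cc1)/[C:2](=[CH:1]/[Cl:3])[B:6](Cl)Cl`

`CC(C)(c1ccc([N+](=O)[O-])cc1)[C:2]#[CH:1].Cl[B:6](Cl)[Cl:3]>>CC(C)(c1ccc([N+](=O)[O-])cc1)/[C:2](=[CH:1]/[Cl:3])[B:6](Cl)Cl`

Read from left to right, both reactions drawn here are of one class: each is a haloboration of an alkyne, boron and the halogen adding to one side over four centres.

Both reactions start from boron trichloride and a terminal alkyne, and the reacting atoms carry the same labels in the 4-chlorophenyl member and the 4-nitrophenyl member. In each alkyne, C1 carries hydrogen and C2 carries a quaternary carbon, which bears two methyl groups and a benzene ring. In boron trichloride, B6 holds three chlorine atoms, of which Cl3 is the one that changes partner.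

The bond changes are the same in both members. Two bonds form, C2-B6 and C1-Cl3, and one breaks, B6-Cl3. The C2-C1 bond is drawn triple in the alkyne and double in the product.

The one group that is changed sits on the benzene ring, para to the ring's bond to the quaternary carbon: a chlorine atom in the 4-chlorophenyl member, a nitro group in the 4-nitrophenyl member. The ring and the quaternary carbon stand between this group and C2, and the group is neither on an atom whose bonds change nor next to one.

Each product is an alkenyl dichloroborane. C2 holds B6, with its two other chlorine atoms, and the quaternary carbon; C1 holds Cl3 and hydrogen, with Cl3 and B6 drawn on the same side of the double bond.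

Both media use one set of geometries, optimised in the gas phase; either member's barrier starts from the separated molecules; at 1.0 kcal/mol or less a gap counts as too close to call; all barriers here are electronic energies from one level, B3LYP-D3(BJ)/def2-SVP.

The barriers in the gas phase are 12.4 kcal/mol for the 4-chlorophenyl member and 14.8 kcal/mol for the 4-nitrophenyl member, a gap of 2.4 kcal/mol with the 4-chlorophenyl member as the lower.

In a conductor-like polarizable continuum model of acetonitrile, the 4-chlorophenyl member has a barrier of 9.6 kcal/mol and the 4-nitrophenyl member one of 10.2 kcal/mol; the gap, 0.6 kcal/mol, is too close to call.

Going from the gas phase to the conductor-like model of acetonitrile, the barrier of the 4-chlorophenyl member moves by -2.8 kcal/mol, that of the 4-nitrophenyl member by -4.6 kcal/mol; the gap between the two, counted as the 4-nitrophenyl member's barrier less the 4-chlorophenyl member's, changes from +2.4 kcal/mol to +0.6 kcal/mol, by 1.8 kcal/mol.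

For the 35 pairs counted in this class, which 45 reactions make up, 3.5 kcal/mol is the median size of a barrier's move and 0.4 kcal/mol that of a gap's; eight of ten gaps move by 1.8 kcal/mol or less; taken over the 24 pairs whose gap is called in the gas phase: the same order in the conductor-like model of acetonitrile in 20, the other order in none, too close to call in 4; the class's count takes in this pair too.

Where a further pair of the class comes in, the gap in the gas phase stands for the gap in the conductor-like model of acetonitrile, give or take 1.8 kcal/mol in eight cases of ten; the barriers themselves move at least twice as far: 3.5 kcal/mol in the median against 0.4 kcal/mol; what is counted is what the change of medium does to a pair's gap, not the error of the continuum model.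

Here the gap moves by 1.8 kcal/mol, which is within the allowance of 1.8 kcal/mol; the order of the two is called in the gas phase and too close to call in the conductor-like model of acetonitrile.

How often such an estimate holds was counted on some computed cases of the class; for further cases it may hold less often.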